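Reading the drawing first: `CC/[CH:6]=[CH:9]/[CH:5]=[CH2:3].Clc1ccccc1[CH:7]=[O:8]>>CC[C@H:6]1[CH:9]=[CH:5][CH2:3][O:8][C@@H:7]1c1ccccc1Cl`. An ethyl group sits on C6, one end of the diene C6, C9, C5, C3; the other end, C3, is a bare methylene. On the aldehyde, C7 carries a hydrogen, the oxygen O8 and a phenyl ring with a chlorine on the carbon next to the point of attachment.

C6-C7 forms and C3-O8 forms, so a ring of six atoms closes. Then C7-O8 drops to a single bond, C9-C5 rises to a double bond, and C6-C9 and C5-C3 drop to single bonds. The step drawn here, read from left to right, is a hetero-Diels-Alder reaction of a diene with a heterodienophile. The saddle point in these notes is the exo one.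

How high should this be, from structures alone? The forecaster reasoned that the carbonyl would be a poor dienophile with no Lewis acid on its oxygen and no strong donor on the diene. That should make the step slow. The forecaster expected the trade of a carbonyl pi bond and an alkene pi bond for two single bonds to be downhill, though less so than in an all-carbon case. The forecaster thought the lost conjugation with the ring would cost a bit as well.

Convention for everything below: unless something else is named, barriers are counted from the separated molecules and given in electronic energy, in the gas phase, at ωB97M-V/def2-TZVP//B3LYP-D3(BJ)/def2-SVP. The calculation finds a barrier that comes to 26.2 kcal/mol above the separated molecules, in electronic energy at ωB97M-V/def2-TZVP//B3LYP-D3(BJ)/def2-SVP in the gas phase. On that barrier, the blind forecast of 31.0 kcal/mol for the barrier in electronic energy above the separated molecules at ωB97M-V/def2-TZVP//B3LYP-D3(BJ)/def2-SVP in the gas phase turned out 4.8 kcal/mol too high.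

Now the kinds of energy, one at a time. Zero-point energy is the vibrational energy a molecule keeps even in its lowest state. With that term included, the saddle point stands at a barrier that comes to 28.1 kcal/mol above the separated molecules, in electronic energy with zero-point energy at ωB97M-V/def2-TZVP//B3LYP-D3(BJ)/def2-SVP in the gas phase. Enthalpy brings a barrier that comes to 27.3 kcal/mol above the separated molecules, in enthalpy at ωB97M-V/def2-TZVP//B3LYP-D3(BJ)/def2-SVP in the gas phase. Free energy brings a barrier that comes to 41.5 kcal/mol above the separated molecules, in free energy (harmonic, 1 atm) at ωB97M-V/def2-TZVP//B3LYP-D3(BJ)/def2-SVP in the gas phase. Treating the low modes separately yields a barrier that comes to 42.7 kcal/mol above the separated molecules, in free energy (low modes after Grimme, 1 atm) at ωB97M-V/def2-TZVP//B3LYP-D3(BJ)/def2-SVP in the gas phase. Changing the standard state gives a barrier that comes to 39.6 kcal/mol above the separated molecules, in free energy (harmonic, 1 M) at ωB97M-V/def2-TZVP//B3LYP-D3(BJ)/def2-SVP in the gas phase. Its low-mode counterpart is a barrier that comes to 40.8 kcal/mol above the separated molecules, in free energy (low modes after Grimme, 1 M) at ωB97M-V/def2-TZVP//B3LYP-D3(BJ)/def2-SVP in the gas phase.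

Next question: where does the count start? A second starting point places the saddle point at a barrier that comes to 30.1 kcal/mol above the complex of the two partners, in electronic energy at ωB97M-V/def2-TZVP//B3LYP-D3(BJ)/def2-SVP in the gas phase. The free-energy counterpart is a barrier that comes to 34.2 kcal/mol above the complex of the two partners, in free energy (harmonic, 1 M) at ωB97M-V/def2-TZVP//B3LYP-D3(BJ)/def2-SVP in the gas phase.

Last, where the step leads. The step ends with a reaction energy that comes to -20.7 kcal/mol between the minima at the two ends of the path, in electronic energy at ωB97M-V/def2-TZVP//B3LYP-D3(BJ)/def2-SVP in the gas phase. Next comes a reaction energy that comes to -16.3 kcal/mol between the minima at the two ends of the path, in electronic energy at B3LYP-D3(BJ)/def2-SVP in the gas phase. The final entry is a reaction energy that comes to -24.3 kcal/mol between the separate, relaxed molecules of the two sides, in electronic energy at ωB97M-V/def2-TZVP//B3LYP-D3(BJ)/def2-SVP in the gas phase. The blind forecast of -17.0 kcal/mol for the reaction energy in electronic energy between the separate, relaxed molecules of the two sides at ωB97M-V/def2-TZVP//B3LYP-D3(BJ)/def2-SVP in the gas phase turned out 7.3 kcal/mol too high.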